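Which of the two orientations in which `CC(C)(C)C=[N+]=[N-]` can add across `C#CC(F)F` has the lower barrier, and what do the two transition states look like?

The labelled diazo compound `CC(C)(C)[CH:5]=[N+:8]=[N-:6]` carries a tert-butyl group on its carbon end C5. C5 is bound to the central nitrogen N8, and N8 is bound to the terminal nitrogen N6. The labelled alkyne `FC(F)[C:4]#[CH:9]` carries a difluoromethyl group on C4, and its other end, C9, bears one hydrogen. C5 and N6 are the two atoms of the diazo compound that can bond to the alkyne, and C4 and C9 are the two atoms that can receive them. Two pairings exist.

One pairing goes by the name substituted carbon at carbon: `CC(C)(C)[CH:5]=[N+:8]=[N-:6].FC(F)[C:4]#[CH:9]>>CC(C)(C)[C@H:5]1[N:8]=[N:6][CH:9]=[C:4]1C(F)F`. Here C5-C4 forms and N6-C9 forms, and the five-membered ring of `CC(C)(C)[C@H:5]1[N:8]=[N:6][CH:9]=[C:4]1C(F)F` has the tert-butyl and difluoromethyl groups on the neighbouring carbons C5 and C4. The other pairing goes by the name substituted carbon at nitrogen: `CC(C)(C)[CH:5]=[N+:8]=[N-:6].FC(F)[C:4]#[CH:9]>>CC(C)(C)[C@H:5]1[N:8]=[N:6][C:4](C(F)F)=[CH:9]1`. Here C5-C9 forms and N6-C4 forms, and in the five-membered ring of `CC(C)(C)[C@@H:5]1[CH:9]=[C:4](C(F)F)[N:6]=[N:8]1` the difluoromethyl group stands on C4 next to N6, with C9 between C4 and C5. On both paths C5-N8 drops to a single bond and C4-C9 drops to a double bond.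

From these structures the forecaster reasoned that the difluoromethyl group would draw electron density from the triple bond and make C9 the more electrophilic end. It reasoned that the nucleophilic carbon C5 should then pair with C9 and the electrophilic nitrogen N6 with C4. The forecaster argued that the tert-butyl and difluoromethyl groups would press together on the path that forms C5-C4. The forecaster expected that the substituted carbon at nitrogen path would have the lower barrier.

What follows is electronic energy at ωB97M-V/def2-TZVP on geometries from B3LYP-D3(BJ)/def2-SVP in the gas phase wherever nothing else is named, with each barrier counted from the separated molecules. As to the two barriers, the blind forecast that the substituted carbon at nitrogen path would have the lower barrier does not hold: the barrier in electronic energy above the separated molecules at ωB97M-V/def2-TZVP//B3LYP-D3(BJ)/def2-SVP in the gas phase on the substituted carbon at carbon path, 9.1 kcal/mol, and that on the substituted carbon at nitrogen path, 9.5 kcal/mol, are about the same.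

How far have the bonds come at the two saddle points? On each path the reacting atoms form a ring of five atoms. For how far each bond has come, the bond orders are of Wiberg's kind, in the IAO basis, at B3LYP-D3(BJ)/def2-SVP. For the orientation that joins C5 to C4, the optimised structure has C5-C4 at 2.31 Å and N6-C9 at 2.29 Å at the transition state of the substituted carbon at carbon path. In bond order, C5-C4 has covered 28% of the way to its product bond order, and N6-C9 has covered 23% of the way to its product bond order. For the orientation that joins C5 to C9, the saddle point has C5-C9 at 2.25 Å and N6-C4 at 2.38 Å at the transition state of the substituted carbon at nitrogen path. Here C5-C9 has covered 29% of the way to its product bond order, and N6-C4 has covered 19% of the way to its product bond order. The transition state is early in both paths.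

Now the answer to the question as posed. Comparing the two saddle points in energy, the barrier in electronic energy above the separated molecules at ωB97M-V/def2-TZVP//B3LYP-D3(BJ)/def2-SVP in the gas phase of the substituted carbon at nitrogen path and that of the substituted carbon at carbon path lie 0.4 kcal/mol apart, which counts as about the same. The substituted carbon at carbon path and the substituted carbon at nitrogen path lie too close to name a winner.

Next stand the two ring products, for which the reaction energy in electronic energy between the separate, relaxed molecules of the two sides at ωB97M-V/def2-TZVP//B3LYP-D3(BJ)/def2-SVP in the gas phase on the substituted carbon at carbon path, -62.2 kcal/mol, and that on the substituted carbon at nitrogen path, -63.2 kcal/mol, are about the same. The geometries carry energies of their own as well. The barrier in electronic energy above the separated molecules at B3LYP-D3(BJ)/def2-SVP in the gas phase on the substituted carbon at nitrogen path, 6.3 kcal/mol, is higher than that on the substituted carbon at carbon path, 3.7 kcal/mol.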